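`c1(C(OCC)=O)c(N)oc2[c:7]1[cH:5][c:2]([O:4][C:10]([CH:3]=[CH2:9])(C)C)c(c2)Cl`

C9-C5 and C10-O4 are the two bonds at issue in `c1(C(OCC)=O)c(N)oc2[c:7]1[cH:5][c:2]([O:4][C:10]([CH:3]=[CH2:9])(C)C)c(c2)Cl>>c12C=C(Cl)[C:2](=[O:4])[C@H:5]([CH2:9][CH:3]=[C:10](C)C)[c:7]2c(c(N)o1)C(OCC)=O`. C9-C5 forms and C10-O4 breaks. The drawing shows a Claisen rearrangement of an allyl aryl ether.

In the reactant, O4 joins the ring carbon C2 to C10, which bears two methyl groups and the vinyl group made up of C3 and C9. C5 is a ring carbon with one hydrogen, flanked by C2 and C7. The other ring neighbour of C2 carries the chlorine, and C7 is bonded to the furan carbon that carries the ethyl ester group. In the product, C5 bears a hydrogen and the chain that ends in the two methyl groups, and C2 is a ketone carbon. As drawn, O4-C2 and C3-C10 each rise to a double bond, and C9-C3, C2-C5 and C5-C7 each drop to a single bond.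

How long are C9-C5 and C10-O4 in the transition state, and what bond order does each carry there? The calculation yields C10-O4 measuring 1.46 Å at the start of the path. The saddle point shows C9-C5 of length 2.17 Å and C10-O4 at 2.13 Å in the transition state. The bond that forms has a C9-C5 length of 1.57 Å at the product end of the path.

Here, GFN2-xTB provided the Wiberg bond orders. The two bonds in question carry a bond order of 0.34 for C9-C5 at the saddle point and a bond order of 0.26 for C10-O4. What of the bonds around them? The ring bonds at C5 show a bond order of 1.19 for C2-C5 and a bond order of 1.23 for C5-C7. The oxygen on the ring has a bond order of 1.46 for O4-C2. The chain carries a bond order of 1.40 for C3-C10 and a bond order of 1.48 for C9-C3.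

How high is the barrier, and where does the step finish? Energies come with one convention: the zero is the minimum on the reactant side, with gas-phase electronic energy, except where stated. Energies and structures stem from a neural network potential, OrbMol v2. The calculation finds a barrier of 31.6 kcal/mol. This step carries a 5.4 kcal/mol reaction energy, between the two end minima. One initial conformer underlies the barrier. The potential was fitted to ωB97M-V/def2-TZVPD. The energy of the saddle point was lowered by three tenths of a kcal/mol, to match DFT on similar steps.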